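`CC(C)(C)O/[C:5](=[C:1](\C)[CH3:4])[CH:7]=[O:9]`

I start with the drawing. C5 carries a tert-butoxy group and an aldehyde group, made of C7 and O9. C1 is double-bonded to C5 and carries two methyl groups. One of those methyl carbons is C4, and H4 sits on it. The whole reaction as drawn is `CC(C)(C)O/[C:5](=[C:1](\C)[CH3:4])[CH:7]=[O:9]>>CC(C)(C)O/[C:5]([C:1](C)=[CH2:4])=[CH:7]/[OH:9]`.

The step drawn here, read from left to right, is a [1,5] sigmatropic shift of hydrogen from a methyl group, cis to the carbonyl group, to the oxygen of an enone or enal, giving a dienol.

I read off the bonds. H4-O9 forms and H4-C4 breaks. C4-C1 rises to a double bond and C5-C7 rises to a double bond. C1-C5 drops to a single bond and C7-O9 drops to a single bond. Nothing else is drawn as changing, and no charge appears on either side.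

What should this cost? The forecaster mistook the reacting methyl group, which is allylic, for an unactivated one, and reasoned that a strong H4-C4 bond had to be stretched. The forecaster thought that the cyclic arrangement of the reacting atoms would be tight. The forecaster judged that neither substituent would change the essential nature of the step. And the far end? It argued that an enol should lie above its carbonyl tautomer, and that the extended conjugation and the two donor groups should only partly compensate. It thought the step should be uphill.

Now I need numbers, and a convention for them: unless something else is named, an energy here is an electronic energy at ωB97M-V/def2-TZVP on geometries from B3LYP-D3(BJ)/def2-SVP in the gas phase and a barrier is counted from the reactant at its lowest located minimum. The climb to the saddle point comes out as a barrier of 30.3 kcal/mol at ωB97M-V/def2-TZVP//B3LYP-D3(BJ)/def2-SVP in the gas phase, in electronic energy, above the reactant at its lowest located minimum.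

The blind forecast of 36.0 kcal/mol for the barrier in electronic energy above the reactant at its lowest located minimum at ωB97M-V/def2-TZVP//B3LYP-D3(BJ)/def2-SVP in the gas phase turned out 5.7 kcal/mol too high.

That was the bare electronic energy, so I go on to the next kinds. Zero-point energy is the vibrational energy that a molecule keeps even at absolute zero. With that term included, the calculation has a barrier of 27.5 kcal/mol at ωB97M-V/def2-TZVP//B3LYP-D3(BJ)/def2-SVP in the gas phase, in electronic energy with zero-point energy, above the reactant at its lowest located minimum. Enthalpy brings me to a barrier of 26.9 kcal/mol at ωB97M-V/def2-TZVP//B3LYP-D3(BJ)/def2-SVP in the gas phase, in enthalpy, above the reactant at its lowest located minimum. The harmonic treatment stands at a barrier of 28.0 kcal/mol at ωB97M-V/def2-TZVP//B3LYP-D3(BJ)/def2-SVP in the gas phase, in free energy (harmonic, 1 atm), above the reactant at its lowest located minimum. Low modes after Grimme give a barrier of 28.0 kcal/mol at ωB97M-V/def2-TZVP//B3LYP-D3(BJ)/def2-SVP in the gas phase, in free energy (low modes after Grimme, 1 atm), above the reactant at its lowest located minimum. The other standard state gives a barrier of 28.0 kcal/mol at ωB97M-V/def2-TZVP//B3LYP-D3(BJ)/def2-SVP in the gas phase, in free energy (low modes after Grimme, 1 M), above the reactant at its lowest located minimum.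

Now I hold the structures still and change the method.

Level after level on the same structures (the saddle point and the minima on both sides, from B3LYP-D3(BJ)/def2-SVP), the barrier in electronic energy above the reactant at its lowest located minimum in the gas phase reads 27.9 kcal/mol at B3LYP-D3(BJ)/def2-SVP, 31.5 kcal/mol at B3LYP-D3(BJ)/6-31G(d), 30.9 kcal/mol at ωB97X-D/6-311+G(d,p) and 30.3 kcal/mol at ωB97M-V/def2-TZVP.

I take the shifts one at a time. In electronic energy in the gas phase, the change from B3LYP-D3(BJ)/def2-SVP to B3LYP-D3(BJ)/6-31G(d)//B3LYP-D3(BJ)/def2-SVP raises the barrier, counted from the reactant at its lowest located minimum, by 3.6 kcal/mol. In electronic energy in the gas phase, the change from B3LYP-D3(BJ)/def2-SVP to ωB97X-D/6-311+G(d,p)//B3LYP-D3(BJ)/def2-SVP raises the barrier, counted from the reactant at its lowest located minimum, by 3.0 kcal/mol.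

Where does the step lead? The path ends with a reaction energy of 10.9 kcal/mol at ωB97M-V/def2-TZVP//B3LYP-D3(BJ)/def2-SVP in the gas phase, in electronic energy, between the minima at the two ends of the path. I also note a reaction energy of 10.9 kcal/mol at ωB97M-V/def2-TZVP//B3LYP-D3(BJ)/def2-SVP in the gas phase, in electronic energy, between the reactant and the product, each at its lowest located minimum. The geometry's own level gives a reaction energy of 12.2 kcal/mol at B3LYP-D3(BJ)/def2-SVP in the gas phase, in electronic energy, between the minima at the two ends of the path. On the energy of the step as a whole, the blind forecast of 11.0 kcal/mol for the reaction energy in electronic energy between the reactant and the product, each at its lowest located minimum at ωB97M-V/def2-TZVP//B3LYP-D3(BJ)/def2-SVP in the gas phase turned out 0.1 kcal/mol too high, which counts as a hit.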